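The question is how high the barrier of `CC(C)(C)/[CH:9]=[CH:6]/[CH:7]=[CH2:3].FC[CH:8]=[O:5]>>CC(C)(C)[C@@H:9]1[CH:6]=[CH:7][CH2:3][O:5][C@@H:8]1CF` stands, how long the two forming bonds are at the transition state and where on the path that state lies.

On seeing the structures, the forecaster thought that the tert-butyl group would make the diene electron-rich. It reasoned that the fluoromethyl group would make the aldehyde more electrophilic. As drawn, from left to right, this step is a hetero-Diels-Alder reaction of a diene with a heterodienophile. Partner A is `[CH2:3]=[CH:7]/[CH:6]=[CH:9]/C(C)(C)C`, which bears C3, C6, C7 and C9, and partner B is `[O:5]=[CH:8]CF`, which bears O5 and C8. C9 carries the tert-butyl group and C8 carries the fluoromethyl group. C9-C8 and C3-O5 form and close a six-membered ring that contains O5. C9-C6, C7-C3 and C8-O5 each drop to a single bond, while C6-C7 rises to a double bond.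

The forecaster expected the most nucleophilic end of the diene to bond to the carbonyl carbon C8, but was probably mistaken to take C9 for that end, which in such a diene is usually the unsubstituted C3. The tert-butyl group on C9 should hold C9-C8 a little long. The forecaster judged that the oxygen would be a good partner for C3, so C3-O5 should stay close to C9-C8. It concluded that C9-C8 should be somewhat shorter than C3-O5 at the transition state. The forecaster argued that the strong carbon-oxygen pi bond would make this addition harder than an all-carbon one. It expected help from the fluoromethyl group and a cost from the tert-butyl group at a bonding carbon. The forecaster inferred a figure for the barrier from these effects. The forecaster pictured both forming bonds as clearly engaged yet beyond single-bond length. It concluded that the transition state would sit in the middle of the path.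

In the calculation, along the path the bonds change in one stage. The optimised saddle point has C9-C8 at 2.11 Å at the transition state. The forecast of 2.15 Å for C9-C8 is 0.04 Å longer than the calculated value and counts as a hit. The bond to oxygen stands at the same point with C3-O5 at 1.95 Å. The forecast of 2.25 Å for C3-O5 is 0.30 Å longer than the calculated value. The guess that C9-C8 would be shorter than C3-O5 at the transition state does not hold. The finished ring has C9-C8 at 1.55 Å at the product end of the path and C3-O5 at 1.41 Å.

Now for how far the bonds have changed: the charges are IAO charges and the bond orders are of Wiberg's kind, in the IAO basis, at B3LYP-D3(BJ)/def2-SVP. The bond order of C9-C8 at the transition state, 0.45, and that of C3-O5, 0.41, are about the same. Within the diene, the saddle point has a C6-C7 bond order of 1.44 at the transition state, a C9-C6 bond order of 1.38 and a C7-C3 bond order of 1.43. The aldehyde keeps a C8-O5 bond order of 1.41. C9-C8 has made 46% of its change in bond order, and C3-O5 has made 42% of its change in bond order. On average the two forming bonds stand at 44% of their change in bond order. As for the place of the saddle point on the path, the blind forecast that the transition state would be central holds: the transition state is central.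

The frontier orbitals of the two partners come next, and the gap from the HOMO of partner A to the LUMO of partner B at B3LYP-D3(BJ)/def2-SVP, 4.9 eV, is smaller than the gap from the HOMO of partner B to the LUMO of partner A at B3LYP-D3(BJ)/def2-SVP, 6.7 eV. For the energies, unless the sentence names something else, read every energy as electronic energy at M06-2X/def2-TZVP on geometries from B3LYP-D3(BJ)/def2-SVP in the gas phase and every barrier as measured from the separated molecules. What each partner pays to reach its shape at the saddle point is the next matter. The electronic distortion energy of partner B at B3LYP-D3(BJ)/def2-SVP in the gas phase, 15.1 kcal/mol, is smaller than that of partner A, 28.2 kcal/mol. With the interaction included, the 28.2 kcal/mol of electronic energy to distort partner A, the 15.1 kcal/mol of electronic energy to distort partner B and the electronic interaction energy of -25.9 kcal/mol between them add up to the barrier of 17.4 kcal/mol in electronic energy above the separated molecules at B3LYP-D3(BJ)/def2-SVP in the gas phase. Over the whole step the calculation gives a -23.5 kcal/mol reaction energy at M06-2X/def2-TZVP//B3LYP-D3(BJ)/def2-SVP in the gas phase, in electronic energy, between the separate, relaxed molecules of the two sides.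

The barrier itself remains, and it depends on the method applied to the structures. One set of structures, the saddle point and the minima on both sides as optimised at B3LYP-D3(BJ)/def2-SVP, gives a barrier in electronic energy above the separated molecules in the gas phase of 17.4 kcal/mol at B3LYP-D3(BJ)/def2-SVP, 26.6 kcal/mol at B3LYP/6-31G(d), 22.9 kcal/mol at M06-2X/6-311+G(d,p), 15.7 kcal/mol at PBE0-D3(BJ)/def2-SVP and 24.5 kcal/mol at M06-2X/def2-TZVP. The blind forecast of 22.0 kcal/mol for the barrier in electronic energy above the separated molecules at M06-2X/def2-TZVP//B3LYP-D3(BJ)/def2-SVP in the gas phase lies 2.5 kcal/mol under the calculated value.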